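`C/[N+:8]([CH2-:2])=[CH:7]\[C:6](C)=O.C[C:1]#[C:9]c1ncco1`

Bonds first. C7-C9 and C2-C1 have to form, and I read both off `C/[N+:8]([CH2-:2])=[CH:7]\[C:6](C)=O.C[C:1]#[C:9]c1ncco1>>C[N:8]1[CH2:2][C:1](C)=[C:9](c2ncco2)[C@@H:7]1[C:6](C)=O`. No bond is drawn as breaking. That is my list, and I commit to it. Now I take the partners one at a time.

One partner is `[CH2-:2]/[N+:8](C)=[CH:7]/[C:6](C)=O`. N8 is bonded to three carbons: a methyl group, the methylene end C2, and C7. N8 bears the formal plus charge and C2 the formal minus charge. C2 has two hydrogens. N8 has its double bond to C7. C7 has one hydrogen and the acetyl group, and C6 is the carbonyl carbon of that group.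

The other partner is `C[C:1]#[C:9]c1ncco1`. C1 and C9 share the triple bond. C1 carries a methyl group. C9 carries the oxazole ring. So the pairing is fixed: C2 meets C1, and C7 meets C9.

Now the far side of the arrow, `C[C:6](=O)[C@H:7]1[C:9](c2ncco2)=[C:1](C)[CH2:2][N:8]1C`. This molecule has a five-membered ring. The ring runs N8, C2, C1, C9, C7 and back to N8. C9-C1 is drawn as a double bond there. C7 carries N8, C9, C6 and one hydrogen. The acetyl group stays on C7, the oxazole ring on C9, and the methyl group on C1.

The step drawn here, read from left to right, is a 1,3-dipolar cycloaddition of an azomethine ylide to an alkyne.

The bonds to watch are C7-C9 and C2-C1. I want my terms fixed before I walk the path. Throughout, energies are given in electronic energy at B3LYP-D3(BJ)/def2-SVP in the gas phase and a barrier is counted from the complex of the two partners, unless something else is named. Likewise, the charges are IAO charges and the bond orders are of Wiberg's kind, in the IAO basis.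

Where does the transition state lie? 23% of the stretch of the path in which the bonds change lies before the transition state. Now to the atoms C7 and C9, and to C2 and C1. 24% into the stretch of the path in which the bonds change, the electronic energy at B3LYP-D3(BJ)/def2-SVP in the gas phase stands at 8.7 kcal/mol above the complex of the two partners; C7-C9 is 2.66 Å long (bond order 0.15), C2-C1 is 2.21 Å long (0.32). In the calculation the step has a barrier that comes to 8.7 kcal/mol in electronic energy above the complex of the two partners at B3LYP-D3(BJ)/def2-SVP in the gas phase. Beside it stands a barrier that comes to 9.9 kcal/mol in electronic energy above the complex of the two partners at ωB97M-V/def2-TZVP//B3LYP-D3(BJ)/def2-SVP in the gas phase.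

How far have C7-C9 and C2-C1 changed at the transition state? At the transition state the two forming bonds stand, on average, at 22% of their change in bond order; under 40% counts as early and over 60% as late, so it is early; the per cent of the stretch measures something else, the place on the way.

Do C2-C1 and C7-C9 change together or one after the other? Along the path C7-C9 lags behind C2-C1. C2-C1 is half changed at 33% of the stretch of the path in which the bonds change, and C7-C9 is half changed at 59% of that stretch. Along the path the bonds change in one stage.

I look once more at C7-C9 and C2-C1. 99% into the stretch of the path in which the bonds change, the electronic energy at B3LYP-D3(BJ)/def2-SVP in the gas phase stands at 41.6 kcal/mol below the complex of the two partners; C7-C9 is 1.58 Å long (bond order 0.92), C2-C1 is 1.53 Å long (0.98). The path goes on beyond the point at 99% of that stretch: the energy there is still 21.2 kcal/mol above the minimum at the product end of the path. The whole step has a reaction energy of -62.8 kcal/mol in electronic energy between the minima at the two ends of the path at B3LYP-D3(BJ)/def2-SVP in the gas phase.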